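`C[N:4]([CH2:1][CH:8]=[CH2:5])[C:2](C(N)=O)=[CH2:7]`

Start with the ring of atoms in which the bonds change. At the saddle point the reacting atoms N4, C1, C8, C5, C7 and C2 form a ring of six, and its shape is a boat. You can trace that ring yourself in the labelled reactant `C[N:4]([CH2:1][CH:8]=[CH2:5])[C:2](C(N)=O)=[CH2:7]`. N4 carries a methyl group, the allyl chain that begins at C1, and the vinyl carbon C2, which also bears the primary amide group.

What has to happen to reach `C/[N:4]=[C:2](\C(N)=O)[CH2:7][CH2:5][CH:8]=[CH2:1]`? C7-C5 forms as the one new bond between the two methylene ends. N4-C1 breaks and frees the allyl chain from nitrogen. Around the ring, C2-N4 rises to a double bond and C1-C8 rises to a double bond. C7-C2 drops to a single bond, and C8-C5 drops to a single bond. The amide group and the methyl group on N4 stay where they are.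

Where do the structures come from? The saddle point and the minima on both sides of it were optimised at B3LYP-D3(BJ)/def2-SVP, and each further level is a single point on those structures. Before any energy you need the convention: energies are given in electronic energy at B3LYP-D3(BJ)/def2-SVP in the gas phase, unless something else is named, and a barrier is counted from the reactant at its lowest located minimum.

Now the open questions. How high is the barrier of this step? And what does going from the level of the geometries to each of the two other levels do to that number?

Take the shifts one level after the other. For the first of them, set against B3LYP-D3(BJ)/def2-SVP, M06-2X/6-31G(d)//B3LYP-D3(BJ)/def2-SVP raises the barrier, counted from the reactant at its lowest located minimum, by 3.1 kcal/mol, both in electronic energy in the gas phase. For the second, set against B3LYP-D3(BJ)/def2-SVP, ωB97X-D/6-311+G(d,p)//B3LYP-D3(BJ)/def2-SVP raises the barrier, counted from the reactant at its lowest located minimum, by 4.2 kcal/mol, both in electronic energy in the gas phase.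

And the barriers themselves, in the same order of levels? Keeping the structures of the saddle point and of the minima on both sides as B3LYP-D3(BJ)/def2-SVP gave them, the barrier in electronic energy above the reactant at its lowest located minimum in the gas phase is 38.0 kcal/mol at B3LYP-D3(BJ)/def2-SVP, 41.1 kcal/mol at M06-2X/6-31G(d) and 42.2 kcal/mol at ωB97X-D/6-311+G(d,p).

What remains is the energy of the step from one side to the other. At the level of the geometries the calculation finds a reaction energy of -3.4 kcal/mol in electronic energy between the separate, relaxed molecules of the two sides at B3LYP-D3(BJ)/def2-SVP in the gas phase. The next level has a reaction energy of -5.1 kcal/mol in electronic energy between the separate, relaxed molecules of the two sides at M06-2X/6-31G(d)//B3LYP-D3(BJ)/def2-SVP in the gas phase. The third level comes out with a reaction energy of -7.0 kcal/mol in electronic energy between the separate, relaxed molecules of the two sides at ωB97X-D/6-311+G(d,p)//B3LYP-D3(BJ)/def2-SVP in the gas phase.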